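`O=[C:2]([N:9]=[N+:3]=[N-:4])[C:8]1(C2OCCO2)CCC1>>[N:4]#[N:3].O=[C:2]=[N:9][C:8]1(C2OCCO2)CCC1`

`COC[C:8]1([C:2](=O)[N:9]=[N+:3]=[N-:4])CCC1>>COC[C:8]1([N:9]=[C:2]=O)CCC1.[N:3]#[N:4]`

One class holds both reactions shown: taken from left to right as drawn, either one is a Curtius rearrangement.

The single change between the two: C8 carries a 1,3-dioxolan-2-yl ring in the 1,3-dioxolan-2-yl member and a methoxymethyl group in the methoxymethyl member. Left-hand side, both members: one molecule, an acyl azide built on a four-membered carbon ring. C8 is a ring atom, bonded to the carbonyl carbon C2, and C2 bears the azide chain N9, N3, N4. Right-hand side, both members: two molecules, dinitrogen from N3 and N4, and an isocyanate in which C8 bears N9 and N9 is double-bonded to C2.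

Bond changes, the same in both members: C8-N9 forms, while C8-C2 and N9-N3 break. C2-N9 rises to a double bond. N3-N4, drawn double on the left, is triple on the right.

Now the changed group. On both sides it sits right on C8, an atom whose bonds change, and its attaching carbon is a direct neighbour of C8. On the left C8 has C2 as its other reacting neighbour; on the right that neighbour is N9. In the 1,3-dioxolan-2-yl member the attaching carbon carries two ring oxygens; in the methoxymethyl member it is a methylene carrying one oxygen, and those oxygens stand further off from C8.

Neither the kind of energy nor the level changes: each number is an electronic reaction energy at B3LYP-D3(BJ)/def2-SVP; the structures of reactants and products were optimised once, in the gas phase, and both media use them; a difference of 1.0 kcal/mol or less is too close to call; above that, the lower reaction energy is the more negative or less positive one; one definition serves both members: right-hand side less left-hand side, taken between the separate, relaxed molecules of the two sides.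

In the gas phase the reaction energy of the 1,3-dioxolan-2-yl member is -48.7 kcal/mol and that of the methoxymethyl member -46.3 kcal/mol; the difference comes to 2.4 kcal/mol, and the lower value belongs to the 1,3-dioxolan-2-yl member.

In a conductor-like polarizable continuum model of acetonitrile, -47.3 kcal/mol is computed as the reaction energy of the 1,3-dioxolan-2-yl member, -46.7 kcal/mol as that of the methoxymethyl member: too close to call, the difference being 0.6 kcal/mol.

Run the methoxymethyl member's reaction forwards and the 1,3-dioxolan-2-yl member's backwards, on paper: the energy of that exchange is the methoxymethyl member's reaction energy less the 1,3-dioxolan-2-yl member's.

The step from the gas phase to the conductor-like model of acetonitrile changes the reaction energy of the 1,3-dioxolan-2-yl member by +1.4 kcal/mol and that of the methoxymethyl member by -0.4 kcal/mol: the difference goes from +2.4 kcal/mol to +0.6 kcal/mol, a change of 1.8 kcal/mol.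

The count for this class covers 297 pairs built from 203 reactions: by size, reaction energies shift by 0.6 kcal/mol in the median and differences change by 0.4 kcal/mol; eight in ten differences change by no more than 0.9 kcal/mol; ranking is possible in the gas phase for 148 pairs: in the conductor-like model of acetonitrile the ranking comes out the same in 124, opposite in none, too close to call in 24; the pairs counted for the class include this pair.

Looking ahead to the next pair of this class, take the difference in the conductor-like model of acetonitrile to be its value in the gas phase: within 0.9 kcal/mol of that value eight times out of ten; in 124 of the 148 ranked pairs the lower member stays the same; for a single reaction energy the median shift is 0.6 kcal/mol: above a difference's 0.4 kcal/mol, yet under twice that; the counts compare one setting with the other and give no verdict on the continuum model.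

The rule, applied to this pair, misses by 1.8 kcal/mol, outside the 0.9 kcal/mol allowed; the ranking that can be given in the gas phase, with the 1,3-dioxolan-2-yl member lower, is too close to call in the conductor-like model of acetonitrile.

How often such an estimate holds was counted on some computed cases of the class; for further cases it may hold less often.

On the same geometries the more reliable ωB97M-V/def2-TZVP gives gas-phase reaction energies of -58.1 kcal/mol for the 1,3-dioxolan-2-yl member and -56.4 kcal/mol for the methoxymethyl member.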